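In `O=[CH:3][C:4](O)(O)[C:5](O)=[O:6]>>O=[CH:3][O:6][C:5](O)=[C:4](O)O`, which bonds have to be made and broken, and how far does the barrier depend on the calculation behind it?

C3-O6 has to be made and C4-C3 has to be broken: one bond forms, one bond breaks, and C4-C5 and C5-O6 change their order in the same step. What is called its class here: steps of two public data sets, computed anew, whose bonds form, break and change in order between the same elements and in the same pattern as this one's.

Now look at the reactant, a chain of three carbons. C3 is the carbon of a formyl group: it bears one hydrogen and a doubly bonded oxygen, and its remaining bond goes to C4. C4 is the middle carbon. It bears two hydroxyl groups beside its bonds to C3 and C5, so it has four single bonds and no hydrogen. C5 is the carbon of a carboxylic acid group: it bears one hydroxyl group and O6, the doubly bonded oxygen. In the reactant, C3 and O6 stand three bonds apart, joined through C4 and C5.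

The formyl group leaves C4 and settles on O6, and C3 keeps its hydrogen and its doubly bonded oxygen. At the saddle point the reacting atoms C3, C4, C5 and O6 form a ring of four atoms.

In the product, C5-O6 drops to a single bond and C4-C5 rises to a double bond. O6 now bridges C3 and C5. As drawn, all three hydroxyl groups stay on the carbons that bear them in the reactant.

Counted from the minimum at the reactant end of the path: electronic energies, gas phase, geometries from B3LYP-D3(BJ)/def2-SVP throughout. The barrier of this step: 49.5 kcal/mol at B3LYP/def2-SVP; 49.8 kcal/mol at B3LYP-D3(BJ)/def2-SVP; the move, +0.3 kcal/mol. Of its class 241 steps are computed alike: for them that move has a median of +0.3 kcal/mol, and eight of ten lie between -0.4 kcal/mol and +0.7 kcal/mol: this step lies inside that span. Between B3LYP/def2-SVP and B3LYP-D3(BJ)/def2-SVP the class's median move is small, +0.3 kcal/mol: on a next step of this class computed alike it is the allowance that counts: 0.7 kcal/mol around the barrier at B3LYP/def2-SVP with the median added, as in eight of ten or more of these steps. For this step the sum is 49.8 kcal/mol and the barrier at B3LYP-D3(BJ)/def2-SVP 49.8 kcal/mol: 0.0 kcal/mol apart, within the allowance; with nothing added the two barriers lie 0.3 kcal/mol apart; this step is itself among the 241 steps counted.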